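`C=C[C:4]#[N+:9][O-:3].O=C1C=CC(=O)[CH:1]=[C:5]1Cl>>C=C[C:4]1=[N:9][O:3][C@H:1]2C(=O)C=CC(=O)[C@@:5]12Cl`

`C=C[C:4]#[N+:9][O-:3].CC(=O)[C:5]1=[CH:1]C(=O)C=CC1=O>>C=C[C:4]1=[N:9][O:3][C@H:1]2C(=O)C=CC(=O)[C@@:5]12C(C)=O`

Read from left to right, both reactions drawn here are of one class: each is a 1,3-dipolar cycloaddition of a nitrile oxide to an alkene.

The one change between the two structures is the group on C5: a chlorine atom in the chloro member, and in the acetyl member an acetyl group, joined to C5 through its carbonyl carbon. That group stands directly on an atom that gains a bond. Everything else is shared. The nitrile oxide is a short chain: a vinyl group on C4, C4 triply bonded to N9, and N9 carrying O3, with a positive charge drawn on N9 and a negative one on O3. Its partner in each member is a benzoquinone, a six-membered ring with two ketone groups opposite each other and two ring double bonds. One of those double bonds, C5-C1, is the one that reacts; C1 carries a hydrogen, and C5 and C1 are each bonded to a ketone carbon. The other ring double bond is untouched as drawn. In both members two bonds form: C4-C5 and O3-C1. C5-C1 drops to a single bond, and C4-N9 is drawn as a double bond in the product. Each product has a new five-membered ring made of C4, N9, O3, C1 and C5, fused to the six-membered ring along C5-C1. The vinyl group stays on C4, C1 keeps its hydrogen, and C5 ends up bonded to C4, C1, a ketone carbon and the changed group.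

A gap is called only where it is larger than 1.0 kcal/mol; the kind of energy and the medium stay the same throughout: electronic energy, in the gas phase; the zero of both barriers is the separated molecules; the geometries come from B3LYP-D3(BJ)/def2-SVP for both levels.

At B3LYP-D3(BJ)/def2-SVP, the chloro member has a barrier of 7.1 kcal/mol and the acetyl member one of 3.3 kcal/mol, a gap of 3.8 kcal/mol with the acetyl member as the lower.

At B3LYP-D3(BJ)/def2-TZVP the calculation gives 11.2 kcal/mol for the chloro member and 6.7 kcal/mol for the acetyl member: the acetyl member has the lower one, by 4.5 kcal/mol.

Between B3LYP-D3(BJ)/def2-SVP and B3LYP-D3(BJ)/def2-TZVP the two barriers move by +4.1 kcal/mol (the chloro member) and +3.4 kcal/mol (the acetyl member): the gap (the acetyl member's barrier less the chloro member's) goes from -3.8 kcal/mol to -4.5 kcal/mol and so moves by 0.7 kcal/mol.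

Across 781 counted pairs of 884 reactions in this class, barriers move by 2.8 kcal/mol in the median, gaps by 0.3 kcal/mol, each taken without its sign; in eight of ten pairs the gap moves by 0.7 kcal/mol at most; 445 of the pairs have a gap that is called at B3LYP-D3(BJ)/def2-SVP: at B3LYP-D3(BJ)/def2-TZVP the order is kept in 378 of these, turned round in none and too close to call in 67; the count holds this pair too.

For a further pair of this class, the gap at B3LYP-D3(BJ)/def2-TZVP is usually found within 0.7 kcal/mol of the gap at B3LYP-D3(BJ)/def2-SVP; a single barrier is another matter: its median move, 2.8 kcal/mol, is at least twice the gap's, 0.3 kcal/mol; these numbers leave aside how near either level comes to the truth.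

Here the gap moves by 0.7 kcal/mol and so lies within the 0.7 kcal/mol that eight of ten keep; and the order stands: the lower barrier is the acetyl member's at B3LYP-D3(BJ)/def2-SVP and at B3LYP-D3(BJ)/def2-TZVP.

How often such an estimate holds was counted on some computed cases of the class; for further cases it may hold less often.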